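The forecaster had the structures, the list of changing bonds, the level, the medium and the question before it, and it had no number from the calculation. Everything it could reason from lay in the drawing, which is this: `N[C:4](=O)[O:3]O.C[CH:9]=[CH2:8]>>C[C@@H:9]([C:4](N)=O)[CH2:8][O:3]O`. Partner A is `N[C:4](=O)[O:3]O`, which bears O3 and C4, and partner B is `[CH2:8]=[CH:9]C`, which bears C8 and C9. In partner A the carbonyl carbon C4 carries an amino group and a doubly bonded oxygen, and it is joined to O3, which bears a hydroxyl group. In partner B the double bond runs between the terminal carbon C8 and C9, and C9 carries the methyl group. In the product C9 carries the methyl group, C4 and C8, while C8 bears O3 with its hydroxyl group. Two bonds form, C9-C4 and C8-O3; C4-O3 breaks, and C9-C8 drops to a single bond, all in the same step. The reacting atoms C4, O3, C8 and C9 form a ring of four atoms at the transition state.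

The forecaster judged that this ring would be an unfavourable arrangement and that it would dominate the electronic barrier. The forecaster reasoned that O3 would be electrophilic and that it would lead the attack at the terminal carbon C8. Positive character should then build on C9, where the methyl group should stabilise it. The forecaster judged C4 to be a poor partner for that positive centre, so C9-C4 should form late and stay long at the transition state. C8-O3 should be moderately advanced there, and C9-C4 should be the longer of the two. The forecaster reasoned that the step would be strongly exothermic and that the transition state would therefore not be late. The forecaster concluded that the transition state would be central, with C8-O3 partly made and C9-C4 still open.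

The geometry can be taken one bond at a time. The path ends with C9-C4 measuring 1.53 Å at the product end of the path, and its optimised saddle point has C9-C4 measuring 2.00 Å at the transition state. The forecast of 2.30 Å for C9-C4 came out 0.30 Å too long. The oxygen side of the ring shows C8-O3 measuring 1.41 Å at the product end of the path and then, at the saddle point, C8-O3 measuring 1.94 Å at the transition state. The forecast of 1.98 Å for C8-O3 came out 0.04 Å too long, which counts as a hit. The breaking bond completes the ring, with C4-O3 measuring 1.36 Å at the reactant end of the path and C4-O3 measuring 1.65 Å at the transition state.

Lengths of different bonds are awkward to compare, so a common measure helps. For the progress of the bonds, by bond order is meant the Wiberg bond order in the IAO basis, by charge the IAO charge, at B3LYP-D3(BJ)/def2-SVP. The saddle point carries C9-C4 with a bond order of 0.42 at the transition state, C8-O3 with a bond order of 0.38 and C4-O3 with a bond order of 0.59. The former double bond stands at C9-C8 with a bond order of 1.36. The bond order of C9-C4 at the transition state, 0.42, and that of C8-O3, 0.38, are about the same. Along the path the bonds change in one stage, and the three forming and breaking bonds have made 42% of their change in bond order on average at the transition state. The blind forecast that the transition state would be central holds: the saddle point is central.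

What remains is the energy of the step. The level is M06-2X/def2-TZVP//B3LYP-D3(BJ)/def2-SVP in the gas phase and the energies are given in electronic energy, unless something else is named; a barrier is counted from the separated molecules. Reaching the saddle-point geometry costs 45.3 kcal/mol of electronic energy to distort partner A into its transition-state shape at B3LYP-D3(BJ)/def2-SVP in the gas phase. A second cost is 11.0 kcal/mol of electronic energy to distort partner B into its transition-state shape at B3LYP-D3(BJ)/def2-SVP in the gas phase. The calculation also has an electronic interaction energy of -3.8 kcal/mol between the two distorted partners at the transition state at B3LYP-D3(BJ)/def2-SVP in the gas phase. On the orbital side, the gap from the HOMO of partner B to the LUMO of partner A at B3LYP-D3(BJ)/def2-SVP, 7.3 eV, is smaller than the gap from the HOMO of partner A to the LUMO of partner B at B3LYP-D3(BJ)/def2-SVP, 7.8 eV. One estimate of the climb is a barrier of 52.4 kcal/mol in electronic energy above the separated molecules at B3LYP-D3(BJ)/def2-SVP in the gas phase. The main figure of this discussion is a barrier of 60.9 kcal/mol in electronic energy above the separated molecules at M06-2X/def2-TZVP//B3LYP-D3(BJ)/def2-SVP in the gas phase. The blind forecast of 48.0 kcal/mol for the barrier in electronic energy above the separated molecules at M06-2X/def2-TZVP//B3LYP-D3(BJ)/def2-SVP in the gas phase came out 12.9 kcal/mol too low.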